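How far off was a forecast made from the structures alone, for the barrier of this step and for its bond lengths?

Start with what the forecaster had. It had the drawn structures and the list of bonds that change, and it had no number from the calculation. Here is the step as drawn: `FC(c1ccc(N(c2nc3c(cc(cc3)[C@@H]3CN(CC3)C)[nH]2)[C:1](=[O:7])[O:4][C:8](C)(C)[CH3:5])nc1)(F)F>>c1cc(C(F)(F)F)cnc1N([C:1](=[O:4])[OH:7])c1nc2ccc(cc2[nH]1)[C@H]1CCN(C1)C.C[C:8](C)=[CH2:5]`

In kind, the step is a loss of isobutene from a tert-butyl carbamate.

Read the left side with care. C1 carries the double-bonded O7 and the single-bonded O4, and O4 joins the tertiary carbon C8. C5 is one of the three methyl carbons on C8, and H5 is one of its hydrogens. The nitrogen on C1 carries a benzimidazole ring and a pyridine ring with a trifluoromethyl group. Between the two sides, O7-H5 forms, while O4-C8 and C5-H5 break. C1-O7 turns into a single bond, C1-O4 becomes a double bond, and C8-C5 turns into a double bond.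

The forecaster reasoned that the tertiary centre C8 could carry positive charge. It expected O4-C8 to stretch far ahead of the hydrogen transfer and to be much longer than in primary alkyl esters. The forecaster pictured something close to a tert-butyl cation paired with a carbamate anion. The forecaster judged that H5 would be about evenly shared between C5 and O7. It argued that the cation-like methyl group would be quite acidic and that the carbonyl oxygen would be a reasonable base. The forecaster reasoned that the two electron-poor rings would draw away the nitrogen lone pair and make the carbamate a better leaving group. It thought that O7 would be slightly less basic for the same reason. It expected a net lowering of the barrier from these two effects.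

Now for the calculation. The neural network potential OrbMol v2 yielded both energies and geometries. The potential was built to copy ωB97M-V in def2-TZVPD. A small network taught on like steps at the potential's target DFT level adjusted the electronic energies and left the geometries unchanged. The measure is gas-phase free energy (298 K and 1 atm, low modes treated after Grimme), from the minimum on the reactant side.

Overall, the step comes with a reaction energy of 12.1 kcal/mol between the minima at either end, the products staying together as one complex. For the climb itself, the calculation finds a barrier of 34.4 kcal/mol. The blind forecast of 34.0 kcal/mol for the barrier lies 0.4 kcal/mol under the calculated value. One initial conformer lies behind the barrier.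

Next, the bonds at the transition state. The bond orders are Wiberg values, computed with GFN2-xTB. Around H5 the picture has O7-H5 with a bond order of 0.27 at the saddle and C5-H5 with a bond order of 0.54. That picture has H5 held more by C5 than by O7, against the forecaster's guess of about even sharing. Among the heavy atoms it has C1-O7 with a bond order of 1.33, C1-O4 with a bond order of 1.51 and C8-C5 with a bond order of 1.39. The bond to the tertiary carbon stands at O4-C8 with a bond order of 0.13.

Then the lengths. The reactant has C5-H5 measuring 1.09 Å at the reactant end of the path, and the saddle point has a C5-H5 length of 1.25 Å at the transition state. For the new bond to hydrogen, the product has an O7-H5 length of 0.98 Å at the path's product end, and the saddle point has O7-H5 of length 1.41 Å in the transition state. The guess of 1.30 Å for O7-H5 is 0.11 Å shorter than the calculated value. The reactant has an O4-C8 separation of 1.47 Å at the reactant end of the path, and the computed saddle point shows O4-C8 of length 2.29 Å in the transition structure. The forecast of 2.30 Å for O4-C8 is 0.01 Å longer than the calculated value. The drawing leaves out a hydrogen bond from a hydrogen on nitrogen to O7, present at all three points. The thermal terms come from the potential without the correction.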